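What actually changes in this substituted cyclopentadiene when the step runs, and what does its barrier come to?

Read the groups off the drawn structures: `CC[C:3]1=[CH:5][CH:4]=[CH:9][C@:1]1(C)[C:2](=O)OC>>CC[C@@:3]1([C:2](=O)OC)[CH:5]=[CH:4][CH:9]=[C:1]1C`. The step drawn here, read from left to right, is a [1,5]-sigmatropic shift of an acyl group around a cyclopentadiene ring.

The reactant is a five-membered carbon ring with one ring carbon, C1, that has four single bonds. C1 bears a methyl group and a methyl ester group, whose carbonyl carbon is C2, and its ring neighbours are C3 and C9. C1 carries four different groups, so it is a stereocentre as drawn. Next to it, C3 bears an ethyl group and stands in a double bond to C5. The other neighbour, C9, bears one hydrogen and stands in a double bond to C4. C4 and C5 each bear one hydrogen as well, and the single bond C5-C4 links the two ring double bonds, C3-C5 and C4-C9.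

Now take the bonds that change. C2-C1 breaks and C2-C3 forms. C1 and C3 are ring neighbours, so the ester group ends on the atom next to the one that held it in the reactant. Inside the ester group, the carbonyl oxygen and the methoxy group stay bonded as drawn. Around the ring, C3-C5 drops to a single bond and C4-C9 drops to a single bond, while C5-C4 rises to a double bond and C1-C9 rises to a double bond.

Reactant and product are isomers. In the product, the ring carbon with four single bonds is C3, a new stereocentre that bears both the ethyl group and the ester group, and C1 bears its methyl group on the new double bond to C9.

Counted from the reactant at its lowest located minimum; in this class one molecule passes through the saddle point; all at B3LYP-D3(BJ)/def2-SVP, geometries and harmonic frequencies too, as an ideal gas at 298.15 K and 1 atm. Added here are the changes in zero-point energy and thermal enthalpy and the entropy term, which is minus the temperature times the change in entropy. A correction of -0.7 kcal/mol leads from 31.1 kcal/mol in electronic energy to 30.4 kcal/mol in free energy. 145 reactions of the class are counted: their median correction is -0.6 kcal/mol, and four of five run from -1.4 kcal/mol to +0.1 kcal/mol; here it lies inside that range. What to try on a further reaction of the class: take off 0.6 kcal/mol, allow a margin of 0.8 kcal/mol; at least four cases in five stayed inside that. What the median correction gives here, 30.5 kcal/mol, misses the computed 30.4 kcal/mol by 0.1 kcal/mol: inside the margin.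

How often such an estimate holds was counted on some computed cases of the class; for further cases it may hold less often.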